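The case under discussion sets `CC(=O)N(C)[C:12](N)([OH:7])[CH2:3]C>>CC(=O)N(C)[C:12](N)=[O:7].C[CH3:3]`, the first reaction, beside `C=[C:2]([NH2:5])[N:1](C)[C:8]#N>>C=[C:2]=[N:1]C.N#[C:8][NH2:5]`, the second reaction. Both are best read from the left of the arrow, group by group.

The reactant of the first reaction is `C[CH2:3][C:12](N)([OH:7])N(C)C(C)=O`, one open-chain molecule with one carbon that carries four different groups. That carbon is C12, and its groups are an ethyl group attached through its methylene carbon C3, a hydroxyl group made of O7 and H7, an amino group, and a nitrogen that carries a methyl group and an acetyl group. The nitrogen keeps its methyl group and its acetyl group throughout and stays bonded to C12, and the amino group stays on C12 too. The change lies in the two remaining groups. C12-C3 breaks, and the ethyl group leaves the carbon that held it. O7-H7 breaks, and C3-H7 forms, which carries the hydrogen from the oxygen over to the methylene carbon. C12-O7 rises to a double bond, and the hydroxyl group of the left side is a carbonyl group on the right side. At the transition state the reacting atoms form a ring of four atoms: C12, O7, H7 and C3. On the right of the arrow stand `CC(=O)N(C)C(N)=O`, a urea, and `CC`, ethane. The urea holds two carbonyl groups, one on each side of the nitrogen with the methyl group, where the reactant held one; the ethane is the old ethyl group with a hydrogen atom in place of its link to the centre. Both of these molecules are new at the end, and the centre with its four single bonds is gone.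

All barriers here stand at ωB97M-V/def2-TZVP on geometries from B3LYP-D3(BJ)/def2-SVP in the gas phase; each barrier is counted from the minimum at the reactant end of the path. Temperature 298.15 K; zero-point and thermal terms from a frequency calculation at B3LYP-D3(BJ)/def2-SVP. For the first reaction, in kcal/mol: 71.7 in electronic energy, 66.0 with zero-point energy, 66.4 as an enthalpy, 65.2 as a free energy (harmonic, 1 atm), 65.5 as a free energy (low modes after Grimme, 1 M).

The reactant of the second reaction is `C=[C:2]([NH2:5])[N:1](C)[C:8]#N`, again one open-chain molecule, this time with a carbon-carbon double bond at one end and a cyano group at the other. C2 is the inner carbon of the double bond, and its partner is a methylene end. C2 also bears an amino group, whose nitrogen is N5, and it is bonded to N1. N1 in turn carries a methyl group and the cyano group, whose carbon is C8. N5-C8 forms, C2-N5 breaks and N1-C8 breaks, and the amino group travels from C2 to the cyano carbon, while in the same step the cyano group leaves N1. N1-C2 rises to a double bond. The two hydrogens of the amino group stay on N5 throughout, and the methyl group and the methylene end keep theirs. At the transition state the reacting atoms form a ring of four atoms: C2, N5, C8 and N1. On the right of the arrow stand `C=[C:2]=[N:1]C`, a ketenimine, and `N#[C:8][NH2:5]`, cyanamide. In the ketenimine C2 has a double bond on each side, one to the methylene end and one to N1, and that run of two double bonds is new. In cyanamide C8 keeps its triple bond to the unlabelled nitrogen and now holds N5 where it held N1.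

The barrier of the second reaction, kind by kind, in kcal/mol: 67.9 (electronic energy), 66.1 (with zero-point energy), 66.0 (enthalpy), 66.3 (free energy, harmonic, 1 atm), 66.1 (free energy, low modes after Grimme, 1 M).

Now the two side by side: one or more of the bonds that form or break in the first reaction end at a hydrogen atom, in the second reaction none does; both start from one molecule and end as more than one; the two are paired because their electronic barriers lie within 5.0 kcal/mol, their heavy atoms within three, they share no molecule and are not of one class.

Laid over each other, the two drawings share a plan. Each has one reacting atom that keeps one reacting neighbour and loses another. In the reaction that gives ethane, that atom is C12: it stays bonded to O7, and C12-C3 breaks. In the reaction that gives cyanamide, that atom is N1: it stays bonded to C2, and N1-C8 breaks. In each drawing a double bond stands at the end between two atoms that were singly bonded at the start. The travelling unit is another matter. In the reaction that gives ethane it is one hydrogen atom, H7. In the reaction that gives cyanamide it is a whole amino group, attached through N5. The rings differ in their atoms too: two carbons, one oxygen and one hydrogen in the reaction that gives ethane, two carbons and two nitrogens in the reaction that gives cyanamide. Hydrogens can be counted off the drawings. The reactant of the first reaction has five on the ethyl group, three on the methyl group of the nitrogen, three on that of the acetyl group, two on the amino group and one on the hydroxyl group. The reactant of the second reaction has two on the methylene end, two on the amino group and three on the methyl group. The reactant of the first reaction also holds a carbon with four single bonds and an acetyl group, and the reactant of the second reaction a carbon in a double bond and a cyano group. The first reaction ends in a urea with ethane, the second reaction in a ketenimine with cyanamide.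

A move of the standard state from 1 atm to 1 M changes neither free-energy barrier: one species goes in and one saddle point comes out in each reaction. What is left of the last step once the standard state is set aside, +0.3 in the first reaction and -0.2 kcal/mol in the second, is the low modes' treatment after Grimme.

The first reaction's barrier is the higher by 3.8 kcal/mol in electronic energy; in free energy (low modes after Grimme, 1 M) no more than 1.0 kcal/mol lies between the two. Zero-point energy changes the first reaction's barrier less the second's by -3.9, the step to enthalpy by +0.5, the step to free energy by -1.5 and the last step by +0.5 kcal/mol: -4.4 kcal/mol in all, from +3.8 kcal/mol in electronic energy to -0.6 kcal/mol in free energy (low modes after Grimme, 1 M); a plus raises the first reaction's barrier against the second's. Of the four steps zero-point energy moves the gap most; that step leads in 81 of every 100 pairs of this kind (a hydrogen at the changing bonds in one reaction alone; both from one molecule to more than one) drawn as this one is, computed alike, in which one step leads at all. Zero-point energy shifts the first reaction's barrier by -5.7 and the second reaction's by -1.8 kcal/mol; 3.9 kcal/mol lies between the two steps, and the lower one is the first reaction's.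

O7-H7 sits in the hydroxyl group that C12 carries in the reactant as drawn. Above 2,500 cm-1 the first reaction has fourteen modes in the reactant and thirteen at the saddle point, the second seven and seven; in both the first count equals the number of bonds to hydrogen atoms; O7-H7, the one bond to hydrogen that breaks in the first reaction, stands beside one such mode that is missing at its saddle point; the second reaction has no bond to hydrogen that breaks and keeps every such mode. Over all the atoms of the two drawings, the modes above 2,500 cm-1 move the first reaction's barrier by -5.6 and the second's by -1.1 kcal/mol: the first reaction's part is the lower by 4.5 kcal/mol; all other modes together move the first's by -0.1 and the second's by -0.7 kcal/mol. With a travelling hydrogen in the first reaction and a travelling amino group in the second, in this pair, as in 82 of 100 of its kind, the lower zero-point step is that of the reaction with a hydrogen among the atoms whose bonds form or break; here every pair of the kind is counted, whichever step leads, and only the two zero-point steps are compared. Stretches of bonds to hydrogen make up the modes above 2,500 cm-1; the first reaction's saddle point has one such stretch fewer than the reactant, that of the bond to hydrogen that breaks, and that stretch's zero-point energy comes off the barrier; the modes above 2,500 cm-1 put 4.5 kcal/mol between the two zero-point steps, and all other modes together take back 0.6 kcal/mol of it.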